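`COc1cccc([C:8]2=[C:3](C(F)(F)F)[CH2:5][C:6](=[O:1])[CH2:7]2)c1`

One position changes in this series: the group on C8. Five groups are tried there, namely 3-methoxyphenyl, 4-methoxyphenyl, cyanomethyl, 2-methoxyphenyl and propyl. Before any of them can be judged, what has to be known is the change they all undergo. Take the 3-methoxyphenyl member as the drawn example: `COc1cccc([C:8]2=[C:3](C(F)(F)F)[CH2:5][C:6](=[O:1])[CH2:7]2)c1>>COc1cccc([C:8]([C:3](C(F)(F)F)=[CH2:5])=[CH2:7])c1.[C-:6]#[O+:1]`.

Every member starts as a five-membered ring of C8, C3, C5, C6 and C7, with a carbonyl group at C6 and a trifluoromethyl group on C3. Two bonds break: C5-C6 and C7-C6. C6 leaves with O1 as carbon monoxide, and C6-O1 rises to a triple bond. The remaining carbons form an open diene, in which C5-C3 rises to a double bond, C8-C7 rises to a double bond and C3-C8 drops to a single bond.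

What differs, then, and where does it sit? The varied group stands on C8, and C8 is bonded to C7, one of the two ring carbons that give up C6. The other, C5, is bonded to C3, which carries the trifluoromethyl group. The two breaking bonds therefore have different neighbours as drawn. The five members fall into two sets. In the three methoxyphenyl members a benzene ring is bonded directly to C8, and they differ in the place of the methoxy group on that ring. In the cyanomethyl and propyl members a chain is bonded to C8 through a methylene carbon, and it ends in a cyano group in one and a methyl group in the other.

Two questions are open. Does the barrier differ between these sets, or within them? And does anything else differ from member to member beside it? First the frame of every energy that comes next has to be pinned down. Barriers are counted from the reactant at its lowest located minimum; unless something else is named they are given in electronic energy, in the gas phase, at ωB97M-V/def2-TZVP//B3LYP-D3(BJ)/def2-SVP.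

How high is the climb for each ring? The calculation ranks the five in rising order of the barrier in electronic energy above the reactant at its lowest located minimum at ωB97M-V/def2-TZVP//B3LYP-D3(BJ)/def2-SVP in the gas phase: the cyanomethyl member, 55.4 kcal/mol; the propyl member, 56.7 kcal/mol, and the 3-methoxyphenyl member, 56.8 kcal/mol, and the 4-methoxyphenyl member, 57.4 kcal/mol, and the 2-methoxyphenyl member, 57.5 kcal/mol, about the same. A careful reader asks next how wide the whole field is, and the answer is a range of 2.1 kcal/mol between the lowest and the highest value of the barrier in electronic energy above the reactant at its lowest located minimum at ωB97M-V/def2-TZVP//B3LYP-D3(BJ)/def2-SVP in the gas phase in the series.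

Does the energy of the overall change differ between the same members? Each needs its own number. The reckoning begins with a reaction energy for the 3-methoxyphenyl member of 26.3 kcal/mol in electronic energy between the separate, relaxed molecules of the two sides at ωB97M-V/def2-TZVP//B3LYP-D3(BJ)/def2-SVP in the gas phase. Next stands a reaction energy for the 4-methoxyphenyl member of 26.4 kcal/mol in electronic energy between the separate, relaxed molecules of the two sides at ωB97M-V/def2-TZVP//B3LYP-D3(BJ)/def2-SVP in the gas phase. Then comes a reaction energy for the cyanomethyl member of 25.4 kcal/mol in electronic energy between the separate, relaxed molecules of the two sides at ωB97M-V/def2-TZVP//B3LYP-D3(BJ)/def2-SVP in the gas phase. Beside these stands a reaction energy for the 2-methoxyphenyl member of 26.5 kcal/mol in electronic energy between the separate, relaxed molecules of the two sides at ωB97M-V/def2-TZVP//B3LYP-D3(BJ)/def2-SVP in the gas phase. There remains a reaction energy for the propyl member of 27.3 kcal/mol in electronic energy between the separate, relaxed molecules of the two sides at ωB97M-V/def2-TZVP//B3LYP-D3(BJ)/def2-SVP in the gas phase.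

The saddle point itself still has to be inspected, with two measures fixed in advance. By bond order is meant the Wiberg bond order in the IAO basis, by charge the IAO charge, at B3LYP-D3(BJ)/def2-SVP.

C5 and C7 have different neighbours as drawn, so are the two breaking distances equal at the transition state? C5-C6 at the transition state of the 3-methoxyphenyl member, 2.13 Å, and C7-C6, 2.12 Å, are about the same, and C5-C6 at the transition state of the 4-methoxyphenyl member, 2.13 Å, and C7-C6, 2.12 Å, are about the same. C7-C6 at the transition state of the cyanomethyl member, 2.16 Å, is longer than C5-C6, 2.08 Å, while C5-C6 at the transition state of the 2-methoxyphenyl member, 2.10 Å, and C7-C6, 2.13 Å, are about the same. C5-C6 at the transition state of the propyl member, 2.10 Å, is shorter than C7-C6, 2.16 Å.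

A distance is one measure, and a sceptic asks for a second. Do bond orders say anything else for the cyanomethyl and propyl members? C7-C6 and C5-C6 are about equally far along at the transition state of the cyanomethyl member, and C7-C6 and C5-C6 are about equally far along at the transition state of the propyl member.

How evenly do the two bonds change across all five? The calculation assigns a synchronicity of 1.00 at the transition state of the 3-methoxyphenyl member and a synchronicity of 1.00 at the transition state of the 4-methoxyphenyl member. It assigns a synchronicity of 0.96 at the transition state of the cyanomethyl member, a synchronicity of 0.98 at the transition state of the 2-methoxyphenyl member and a synchronicity of 0.97 at the transition state of the propyl member.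

What of C6, the atom that departs with O1? The saddle point has 0.22 e on C6 at the transition state of the 3-methoxyphenyl member and 0.21 e on C6 at the transition state of the 4-methoxyphenyl member. The others have 0.23 e on C6 at the transition state of the cyanomethyl member, 0.22 e on C6 at the transition state of the 2-methoxyphenyl member and 0.22 e on C6 at the transition state of the propyl member.

One question remains: where on the path between reactant and products does the saddle point stand? In the calculation, the transition state is central in all five members.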